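Begin with the groups as the structures show them in `Fc1ccc([C:2]#[N+:9][O-:8])cc1.COC(=O)[C:4]#[C:1]C(F)(F)F>>COC(=O)[c:4]1[c:2](-c2ccc(F)cc2)[n:9][o:8][c:1]1C(F)(F)F`. Carbon C2 of the nitrile oxide carries a phenyl ring with fluorine para to the point of attachment, and it is joined through a triple bond to N9, which bears a formal positive charge. N9 in turn holds O8, which bears a formal negative charge, so the three-atom unit runs from a carbon end to an oxygen end. The alkyne partner has two carbons, C4 and C1, joined by a triple bond. C4 carries the methyl ester group through its carbonyl carbon, and C1 carries the trifluoromethyl group. Neither alkyne carbon bears a hydrogen.

The product can be read against these structures. Its isoxazole ring runs through C4, C2, N9, O8 and C1 and closes from C1 back to C4, which makes five ring atoms with the oxygen and the nitrogen adjacent. The ester group remains on C4, the trifluoromethyl group on C1 and the fluorophenyl ring on C2. So C2-C4 is a new bond and O8-C1 is a new bond: two bonds form, each joining one end of the nitrile oxide to one alkyne carbon. As drawn, the ester-bearing carbon comes to stand next to the aryl-bearing carbon, and the trifluoromethyl-bearing carbon next to the ring oxygen; this is one of the two ways the ends can pair, and it is the one treated here. C2-N9, a triple bond in the reactant, appears as a ring bond of the isoxazole, and so does C4-C1. Every atom of both partners is present in the product. At the transition state the reacting atoms form a ring of five atoms. How high does the calculation place this saddle point?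

No structure was relaxed in a solvent: each number there rests on single points at the gas-phase geometries and is set against the gas phase; energies are electronic, at B3LYP-D3(BJ)/def2-SVP, the barrier counted from the complex of the two partners; 0.5 kcal/mol or less counts as about the same. For this cycloaddition the calculation gives a barrier of 12.7 kcal/mol in the gas phase. For acetonitrile, the conductor-like model lowers the barrier by 0.1 kcal/mol; SMD raises it by 0.2 kcal/mol: both count as about the same as in the gas phase. For toluene, the conductor-like model lowers the barrier by 0.1 kcal/mol; SMD raises it by 0.4 kcal/mol: both count as about the same as in the gas phase. Acetonitrile and toluene leave the barrier about where the other does, 0.0 kcal/mol apart, both in the conductor-like model. Charges are IAO charges. The labelled atoms are C2, N9 and O8 of the nitrile oxide and C4 and C1 of the alkyne; C2-C4 and O8-C1 form at them, and C2-N9, N9-O8 and C4-C1 are the bonds among them whose bond order changes. The labelled atoms bear about as much charge, whatever its sign, at the transition state as at the reactant end of the path. Of every 100 steps computed alike whose labelled atoms bear about as much charge, signs aside, at the transition state, acetonitrile in the conductor-like model lowers the barrier in 48, leaves it about the same in 35 and raises it in 17: this step is one of the 35 with about the same barrier; in SMD acetonitrile leaves this step's barrier about the same.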